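Question: for the fragmentation `N[O:8][C:7](=O)C[O:5][N:9]=O>>O=[C:7]1C[O:5]1.N[O:8][N:9]=O`, describe how the four changing bonds develop along the path, say where the transition state lies, and give the barrier.

The reactant `N[O:8][C:7](=O)C[O:5][N:9]=O` is an ester whose carbonyl carbon C7 carries the oxygen O8, and O8 in turn bears an amino group. On the other side of C7 sits a methylene group, and that carbon holds the oxygen O5 of a nitrite group, whose nitrogen N9 is doubly bonded to a further oxygen. The products are `O=[C:7]1C[O:5]1`, a ring of three atoms made of C7, the methylene carbon and O5, and `N[O:8][N:9]=O`, in which O8 has kept its amino group and is now joined to N9. Four bonds are involved. C7-O5 forms and O8-N9 forms. O5-N9 breaks and C7-O8 breaks. The reacting atoms C7, O5, N9 and O8 make up a ring of four atoms at the transition state.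

From the structures alone, the forecaster reasoned that the small lactone ring would put the product side well above the reactant, so that the transition state should look like the products and come late. The forecaster argued that O5 should be a poor attacking atom while it is tied to the nitroso nitrogen, and that O8 with its amino group should be a poor leaving group with no proton to assist it. The forecaster concluded that the barrier should be high. On the sequence, the forecaster expected the addition of O5 to the carbonyl carbon to come first, since it thought that this addition could start while the nitrite still keeps O5. The forecaster pictured O8 turning toward N9 only once it had been loosened from C7. The forecaster therefore expected a single transition state but a path in two stages, carbonyl addition and then the transfer to nitrogen.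

Now the computed path, with two conventions stated beforehand. For the energies, what follows is electronic energy at B3LYP-D3(BJ)/def2-SVP in the gas phase wherever nothing else is named, with each barrier counted from the minimum at the reactant end of the path. For the bonds, charges are IAO charges and bond orders are Wiberg bond orders in the IAO basis.

The place to look near the reactant end is the nitrite, together with the distance from O5 to the carbonyl carbon: at 26% of the stretch of the path in which the bonds change the electronic energy at B3LYP-D3(BJ)/def2-SVP in the gas phase is 30.8 kcal/mol above the minimum at the reactant end of the path, with O8-N9 at 2.16 Å (bond order 0.14), C7-O5 at 2.14 Å (0.09), O5-N9 at 1.83 Å (0.64), C7-O8 at 1.42 Å (0.92).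

Where does the top of the path lie? The transition state comes at 55% of the stretch of the path in which the bonds change. Its height comes out as a 59.2 kcal/mol barrier in electronic energy above the minimum at the reactant end of the path at B3LYP-D3(BJ)/def2-SVP in the gas phase. A single-point energy on the same geometries yields a 67.9 kcal/mol barrier in electronic energy above the minimum at the reactant end of the path at ωB97M-V/def2-TZVP//B3LYP-D3(BJ)/def2-SVP in the gas phase. As to this height, the blind forecast of 48.0 kcal/mol for the barrier in electronic energy above the minimum at the reactant end of the path at B3LYP-D3(BJ)/def2-SVP in the gas phase was 11.2 kcal/mol too low. Concerning the position of the saddle point, the blind forecast that the transition state would be late does not hold: judged by how far the bond changes have come, the transition state is central.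

Beyond the top, the thing to inspect is the three-membered ring on one side and the link from O8 to N9 on the other: at 74% of the stretch of the path in which the bonds change the electronic energy at B3LYP-D3(BJ)/def2-SVP in the gas phase is 47.5 kcal/mol above the minimum at the reactant end of the path, with O8-N9 at 1.83 Å (bond order 0.58), C7-O5 at 1.36 Å (0.97), O5-N9 at 2.28 Å (0.07), C7-O8 at 2.21 Å (0.10).

Do the bonds change one after the other? For the two bonds at nitrogen, along the path O8-N9 lags behind O5-N9. For the two bonds at O8, along the path C7-O8 changes before O8-N9. The blind forecast that C7-O5 would change before O8-N9 along the path meets bond orders that point both ways: O8-N9 is slightly ahead near the reactant end and C7-O5 is well ahead beyond the top, so the numbers lean toward the forecast, though not by enough on every measure for a firm call. On the number of stages: the forecast that the path would run in two stages does not hold: the path has a single stage.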